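Which bonds have to be made and broken to take `CO[C:2](=[O:5])[N-:7][N+:3]#[C:8]c1ccc(C(C)=O)cc1>>CO[c:2]1[o:5][c:8](-c2ccc(C(C)=O)cc2)[n:3][n:7]1` from left to right, and is C8-O5 among them?

The step drawn here, read from left to right, is a ring closure of an N-acyl nitrile imine to a 1,3,4-oxadiazole. The ring closes through the carbonyl oxygen of the alkoxycarbonyl group on nitrogen, not through that group's alkoxy oxygen.

Yes, C8-O5 is among them, and it is the one new bond that has to be made. O5 is the carbonyl oxygen on C2, and C8 is the carbon at the end of the nitrile imine. No bond has to be broken outright, and no atom leaves its partner. The drawing does rewrite some bond orders. C2-O5, a double bond on the left, drops to a single bond on the right. N7-C2 rises to a double bond, and N3-C8 drops from a triple to a double bond, when the product is written with alternating bonds.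

Now look at each molecule in turn. On the left is an open chain. C8 carries a phenyl ring with an acetyl group para to C8, and it is joined by its triple bond to N3, which bears a formal positive charge. N3 is bonded to N7, which bears a formal negative charge. N7 carries C2, the carbon of a methoxycarbonyl group, which holds both O5 and the methoxy oxygen.

The product on the right is a neutral five-membered ring with one oxygen and two adjacent nitrogens. Its atoms run C2, O5, C8, N3, N7. The methoxy group sits on C2, and the acetylphenyl ring sits on C8. Both sides contain the same atoms, which makes the two molecules isomers.

Reaction energies are differences between the reactant and the product, each at its lowest located minimum; the energies are electronic, in the gas phase; both levels are run on one set of geometries, from B3LYP-D3(BJ)/def2-SVP. From B3LYP-D3(BJ)/def2-SVP to ωB97M-V/def2-TZVP this step's reaction energy goes from -22.3 kcal/mol to -31.2 kcal/mol: a shift of -8.9 kcal/mol. Within the class, over 134 counted steps, the same change of level shifts the reaction energy by -8.9 kcal/mol in the median, by -9.7 kcal/mol to -8.1 kcal/mol in eight of ten; this step, one of those counted, lies inside that span. For a further step of this class, the class's rule gives its reaction energy at ωB97M-V/def2-TZVP as the one at B3LYP-D3(BJ)/def2-SVP less 8.9 kcal/mol, usually to within 0.8 kcal/mol, that span's farthest reach from its median; such a margin covers the move from one level to the other and says nothing of the error left at the second. On this step -22.3 kcal/mol less 8.9 kcal/mol gives -31.2 kcal/mol, which is the value computed at ωB97M-V/def2-TZVP to the tenth.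

How often such an estimate holds was counted on some computed cases of the class; for further cases it may hold less often.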